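`O=[c:6]1[o:8][c:9](-c2ccc(-c3ccc(Cl)cc3)s2)[n:5][s:7]1`

A thiophene ring sits on C9 of the five-membered ring in `O=[c:6]1[o:8][c:9](-c2ccc(-c3ccc(Cl)cc3)s2)[n:5][s:7]1>>O=[C:6]=[O:8].Clc1ccc(-c2ccc([C:9]#[N+:5][S-:7])s2)cc1`, and that thiophene carries a para-chlorophenyl group at its other carbon next to sulfur. As drawn, from left to right, this step is a loss of carbon dioxide from a 1,3,4-oxathiazol-2-one to a nitrile sulfide. Read around the ring of `O=[c:6]1[o:8][c:9](-c2ccc(-c3ccc(Cl)cc3)s2)[n:5][s:7]1`, the atoms run C6, O8, C9, N5, S7 and back to C6. C6 is a carbonyl carbon: it bears an exocyclic oxygen and stands between O8 and S7, so all three of its bonds lead to heteroatoms. C9 bears the thiophene as its one substituent outside the ring and stands between O8 and N5. N5 and S7 bear no substituent, and the nitrogen-sulfur bond joins them. The thiophene is attached through the carbon next to its own sulfur, and the chlorine stands para to the thiophene on the benzene ring. The drawn reactant carries no formal charge. Two ring bonds break: C9-O8 and S7-C6. The ring therefore parts into a two-atom unit, C6 with O8, and a three-atom unit, C9 with N5 and S7. C6 keeps its exocyclic oxygen, and C6-O8 rises to a double bond, which gives `O=C=O`. In `[S-:7][N+:5]#[C:9]c1ccc(-c2ccc(Cl)cc2)s1`, C9-N5 is drawn as a triple bond, N5 bears a formal positive charge, S7 bears a formal negative charge at the end of the chain, and C9 keeps the thiophene. The nitrogen-sulfur bond is drawn single on both sides, and the thiophene and chlorophenyl rings are drawn alike on both sides. No new bond joins atoms that were apart in the reactant. On geometries from B3LYP-D3(BJ)/def2-SVP throughout: electronic energies in the gas phase, with barriers from the reactant at its lowest located minimum. From B3LYP-D3(BJ)/def2-SVP to ωB97M-V/def2-TZVP this step's barrier goes from 33.9 kcal/mol to 42.2 kcal/mol: by +8.3 kcal/mol. That move has a median of +7.5 kcal/mol in its class (97 steps computed alike) and runs from +6.5 kcal/mol to +8.0 kcal/mol in eight of ten: this step lies over the upper end of that span. For a next step of this class computed alike: add the class's median to the barrier at B3LYP-D3(BJ)/def2-SVP and allow for 1.0 kcal/mol: so near the sum came to the barrier at ωB97M-V/def2-TZVP in eight of ten or more of these steps. On this step itself 33.9 kcal/mol with the median added gives 41.4 kcal/mol, 0.8 kcal/mol from the 42.2 kcal/mol at ωB97M-V/def2-TZVP: within that allowance.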